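Look at this step with me: `COC(=O)C[N+:4](=[CH2:1])[O-:5].O=[N+]([O-])/[CH:6]=[CH:8]/C(F)(F)F>>COC(=O)C[N:4]1[CH2:1][C@H:8](C(F)(F)F)[C@@H:6]([N+](=O)[O-])[O:5]1`. What comes to mind on seeing it? The forecaster pictured a three-atom unit adding across a carbon-carbon double bond to close a five-membered ring.

The step drawn here, read from left to right, is a 1,3-dipolar cycloaddition of a nitrone to an alkene.

Partner A is `[CH2:1]=[N+:4]([O-:5])CC(=O)OC`, which bears C1, N4 and O5, and partner B is `O=[N+]([O-])/[CH:6]=[CH:8]/C(F)(F)F`, which bears C6 and C8.

You can read the rest straight off the drawing. C1 is the methylene end of partner A and O5 is its oxygen end, with N4 between them. N4 also bears a short chain that ends in the ester group. C6 carries the nitro group and C8 carries the trifluoromethyl group. Two bonds form, C1-C8 and O5-C6. C1-N4 drops to a single bond, and C8-C6 drops to a single bond. The product ring runs from N4 through C1, C8, C6 and O5 and back to N4, which makes five atoms.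

Which end of each partner should do the work? The forecaster reasoned that partner A would be the electron-rich one, but mistakenly took C1 to carry the larger share of its high-lying occupied orbital; in a nitrone that share lies on the oxygen. On that mistaken premise, O5 should be the less reactive end. The forecaster judged that the nitro group and the trifluoromethyl group would strip partner B of electrons, and that C8 would be its most electrophilic carbon. C1-C8 should then be the more advanced bond at the transition state, and O5-C6 should trail it. The forecaster guessed a length for each of these two bonds, with O5-C6 the longer of them.

And how high should the climb be? The forecaster reasoned from a strongly activated alkene and a simple nitrone to one estimate of the barrier, counted from the complex of the two partners. What should the transition state look like? The forecaster concluded that one advanced bond, one slack bond and partly pyramidalized reacting atoms would make it central.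

Now you open the calculation and go through it item by item. The saddle point carries a single imaginary frequency of 330i cm-1, and the path has a single stage.

Start with the carbon-carbon bond. The optimised structure has C1-C8 measuring 2.09 Å at the transition state; the forecast of 2.15 Å for C1-C8 was 0.06 Å too long, which counts as a hit.

And the carbon-oxygen bond? The same structure has O5-C6 measuring 2.14 Å. The forecast of 2.40 Å for O5-C6 was 0.26 Å too long. The path then closes the ring with C1-C8 measuring 1.55 Å at the product end of the path and O5-C6 measuring 1.38 Å.

Lengths are one measure, and bond orders are another. By bond order is meant the Wiberg bond order in the IAO basis, by charge the IAO charge, at B3LYP-D3(BJ)/def2-SVP. So how far have the new bonds come? They stand at a bond order of 0.44 for C1-C8 at the transition state and a bond order of 0.31 for O5-C6. Within the partners you find a bond order of 1.34 for C1-N4, a bond order of 1.43 for C8-C6 and a bond order of 1.27 for N4-O5. C1-C8 has covered 43% of the way to its product bond order, and O5-C6 has covered 27% of the way to its product bond order. The two forming bonds have made 35% of their change in bond order on average. The blind forecast that the transition state would be central does not hold: this is an early transition state.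

Now look at how the two new bonds share the motion. Of the stretching of the two forming bonds in the imaginary mode, C1-C8 makes up 73%, and of the stretching of the two forming bonds in the imaginary mode, O5-C6 makes up 27%. At the transition state, C1-C8 is further along than O5-C6, and along the path C1-C8 changes before O5-C6. The step has a synchronicity of 0.77 at the transition state.

Which way does charge move? Partner A has given up 0.17 e of charge at the transition state, and partner B has taken up 0.17 e of charge at the transition state. And which pair of frontier orbitals faces the smaller gap? The gap from the HOMO of partner A to the LUMO of partner B at B3LYP-D3(BJ)/def2-SVP, 3.0 eV, is smaller than the gap from the HOMO of partner B to the LUMO of partner A at B3LYP-D3(BJ)/def2-SVP, 7.8 eV.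

On to the energies: energies are given in electronic energy at ωB97M-V/def2-TZVP//B3LYP-D3(BJ)/def2-SVP in the gas phase and a barrier is counted from the complex of the two partners, unless something else is named. What does it cost to bend the two partners into shape? The electronic distortion energy of partner B at B3LYP-D3(BJ)/def2-SVP in the gas phase, 11.2 kcal/mol, is smaller than that of partner A, 14.1 kcal/mol. Set beside that distortion is an electronic interaction energy of -33.7 kcal/mol between the two distorted partners at the transition state at B3LYP-D3(BJ)/def2-SVP in the gas phase. Across the step as a whole, the calculation gives a reaction energy that comes to -35.9 kcal/mol between the minima at the two ends of the path, in electronic energy at ωB97M-V/def2-TZVP//B3LYP-D3(BJ)/def2-SVP in the gas phase.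

How high is the pass between those two ends? Level after level on the same structures (the saddle point and the minima on both sides, from B3LYP-D3(BJ)/def2-SVP), the barrier in electronic energy above the complex of the two partners in the gas phase reads 6.9 kcal/mol at B3LYP-D3(BJ)/def2-SVP, 7.7 kcal/mol at B3LYP/6-31G(d), 11.1 kcal/mol at M06-2X/def2-TZVP, 6.8 kcal/mol at PBE0-D3(BJ)/def2-TZVP and 10.5 kcal/mol at ωB97M-V/def2-TZVP. The blind forecast of 11.0 kcal/mol for the barrier in electronic energy above the complex of the two partners at ωB97M-V/def2-TZVP//B3LYP-D3(BJ)/def2-SVP in the gas phase was 0.5 kcal/mol too high, which counts as a hit.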